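The question is how high the barrier of the step below stands at each level of theory, and what reaction energy goes with each barrier.

In `C[C:8](C)([C:7]#[CH:6])[O:2][S@@:5](=O)C#N>>C[C:8](C)=[C:7]=[CH:6][S@:5](=O)(C#N)=[O:2]`, C8 carries two methyl groups and is bonded to both O2 and the alkyne carbon C7, whose partner C6 is the terminal carbon with its hydrogen. O2 links C8 to S5, and S5 also holds a doubly bonded oxygen and a cyano group. Comparing the two sides of the arrow, C6-S5 forms and C8-O2 breaks. C7-C8 rises to a double bond, C6-C7 drops from a triple to a double bond, and O2-S5 gains double-bond character. As drawn, from left to right, this step is a [2,3] rearrangement of a propargyl sulfinate to an allenyl sulfone.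

At the saddle point the reacting atoms C6, C7, C8, O2 and S5 form a ring of five atoms. That saddle point and the minima on both sides were optimised at B3LYP-D3(BJ)/def2-SVP in the gas phase, and every other level here is a single point on those geometries. What does the level of the geometry give? What does each of the other levels give for the same saddle point?

Unless something else is named, an energy here is an electronic energy at B3LYP-D3(BJ)/def2-SVP in the gas phase and a barrier is counted from the reactant at its lowest located minimum. For the climb to the saddle point, the calculation finds a barrier of 29.5 kcal/mol above the reactant at its lowest located minimum, in electronic energy at B3LYP-D3(BJ)/def2-SVP in the gas phase. The step comes with a reaction energy that comes to -0.7 kcal/mol between the reactant and the product, each at its lowest located minimum, in electronic energy at B3LYP-D3(BJ)/def2-SVP in the gas phase.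

The next level is the same one stripped of its dispersion term. Here the step has a barrier of 30.7 kcal/mol above the reactant at its lowest located minimum, in electronic energy at B3LYP/def2-SVP//B3LYP-D3(BJ)/def2-SVP in the gas phase. Its energy balance is a reaction energy that comes to -1.2 kcal/mol between the reactant and the product, each at its lowest located minimum, in electronic energy at B3LYP/def2-SVP//B3LYP-D3(BJ)/def2-SVP in the gas phase. At B3LYP-D3(BJ)/def2-SVP, in electronic energy, the D3(BJ) dispersion term lowers the barrier, counted from the reactant at its lowest located minimum, by 1.2 kcal/mol.

Three levels then share one functional and differ in basis set. What do they give, taken one basis set after another?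

The first yields a barrier of 35.4 kcal/mol above the reactant at its lowest located minimum, in electronic energy at ωB97X-D/def2-SVP//B3LYP-D3(BJ)/def2-SVP in the gas phase. It pairs this with a reaction energy that comes to -2.1 kcal/mol between the reactant and the product, each at its lowest located minimum, in electronic energy at ωB97X-D/def2-SVP//B3LYP-D3(BJ)/def2-SVP in the gas phase. From B3LYP-D3(BJ)/def2-SVP to ωB97X-D/def2-SVP//B3LYP-D3(BJ)/def2-SVP the barrier, counted from the reactant at its lowest located minimum, rises by 5.9 kcal/mol; both barriers are in electronic energy in the gas phase.

The second yields a barrier of 32.7 kcal/mol above the reactant at its lowest located minimum, in electronic energy at ωB97X-D/6-311+G(d,p)//B3LYP-D3(BJ)/def2-SVP in the gas phase. Beside it stands a reaction energy that comes to -3.2 kcal/mol between the reactant and the product, each at its lowest located minimum, in electronic energy at ωB97X-D/6-311+G(d,p)//B3LYP-D3(BJ)/def2-SVP in the gas phase. From B3LYP-D3(BJ)/def2-SVP to ωB97X-D/6-311+G(d,p)//B3LYP-D3(BJ)/def2-SVP the barrier, counted from the reactant at its lowest located minimum, rises by 3.2 kcal/mol; both barriers are in electronic energy in the gas phase.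

The third yields a barrier of 28.5 kcal/mol above the reactant at its lowest located minimum, in electronic energy at ωB97X-D/def2-TZVP//B3LYP-D3(BJ)/def2-SVP in the gas phase. Beside it stands a reaction energy that comes to -16.5 kcal/mol between the reactant and the product, each at its lowest located minimum, in electronic energy at ωB97X-D/def2-TZVP//B3LYP-D3(BJ)/def2-SVP in the gas phase. From B3LYP-D3(BJ)/def2-SVP to ωB97X-D/def2-TZVP//B3LYP-D3(BJ)/def2-SVP the barrier, counted from the reactant at its lowest located minimum, moves by 1.0 kcal/mol: the two values count as about the same; both barriers are in electronic energy in the gas phase.

One level remains, a different functional with the basis set of the third level above. The saddle point there lies at a barrier of 30.4 kcal/mol above the reactant at its lowest located minimum, in electronic energy at ωB97M-V/def2-TZVP//B3LYP-D3(BJ)/def2-SVP in the gas phase. The step has a reaction energy that comes to -11.9 kcal/mol between the reactant and the product, each at its lowest located minimum, in electronic energy at ωB97M-V/def2-TZVP//B3LYP-D3(BJ)/def2-SVP in the gas phase. From B3LYP-D3(BJ)/def2-SVP to ωB97M-V/def2-TZVP//B3LYP-D3(BJ)/def2-SVP the barrier, counted from the reactant at its lowest located minimum, moves by 0.9 kcal/mol: the two values count as about the same; both barriers are in electronic energy in the gas phase.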